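`[F:4][C:9][F:1].Clc1ccccc1[C:8]#[C:7]c1ccccc1`

Two fluorine atoms, F4 and F1, sit on C9, the single carbon of `[F:4][C:9][F:1]`, and nothing else is drawn on that carbon. In `Clc1ccccc1[C:8]#[C:7]c1ccccc1` a benzene ring sits on each end of the triple bond: C7 carries a plain phenyl group, and C8 carries a benzene ring with a chlorine atom on the ring carbon next to the point of attachment. Neither alkyne carbon carries a hydrogen. The reaction as drawn is `[F:4][C:9][F:1].Clc1ccccc1[C:8]#[C:7]c1ccccc1>>Clc1ccccc1[C:8]1=[C:7](c2ccccc2)[C@@:9]1([F:4])[F:1]`. As drawn, from left to right, this step is an addition of a singlet carbene to an alkyne (a cyclopropene forms).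

Two bonds form, C9-C8 and C9-C7, and both run from the one carbene carbon to the two ends of the alkyne. C8-C7 drops to a double bond. F4-C9 and C9-F1 are drawn as single bonds on both sides of the arrow, and both fluorines stay on C9. No bond breaks as drawn, and every atom of the two molecules ends up in the one product. Nothing is drawn as changing at the chlorine or in either benzene ring. The two alkyne ends carry different groups, but C9 joins both of them, so the atoms can connect in one way alone. What is new in `[F:4][C:9]1([F:1])[C:7](c2ccccc2)=[C:8]1c1ccccc1Cl` is a three-membered ring of C7, C8 and C9 with a double bond in it: C9 now bears its two fluorines and two ring bonds, C8 bears the chlorine-carrying benzene ring, and C7 bears the phenyl group.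

Both barriers are electronic energies in the gas phase, counted from the complex of the two partners, on geometries from B3LYP-D3(BJ)/def2-SVP. From the separated molecules this step's barrier at B3LYP-D3(BJ)/def2-SVP reads 0.7 kcal/mol; they first bind to a complex 4.9 kcal/mol below them, and from that complex the barriers here are counted. Keep basis-set superposition in mind: with a double-zeta basis, partners that sit close use each other's basis functions, so the complex and the saddle point both come out a few kcal/mol too low relative to the separated molecules. This step's barrier reads 5.6 kcal/mol at B3LYP-D3(BJ)/def2-SVP and 5.7 kcal/mol at B3LYP-D3(BJ)/def2-TZVP, a move by +0.1 kcal/mol. The class's own record, 111 steps computed alike: a median move of +0.6 kcal/mol, eight of ten from 0.0 kcal/mol to +1.1 kcal/mol: this step lies inside that span. The barrier at B3LYP-D3(BJ)/def2-SVP with the class's median added came within 0.6 kcal/mol of the barrier at B3LYP-D3(BJ)/def2-TZVP in eight of ten or more of these steps: allow for as much on a next step of the class. For this step the sum is 6.2 kcal/mol and the barrier at B3LYP-D3(BJ)/def2-TZVP 5.7 kcal/mol: 0.5 kcal/mol apart, within the allowance; with nothing added the two barriers lie 0.1 kcal/mol apart; this step is one of the 111 steps counted.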